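The forecaster thought of the nitrogen-rich ring before anything else. The step is drawn as `C[c:4]1[n:8][n:6][cH:3][n:7][n:10]1.Br[C:1]#[CH:2]>>C[C@:4]12[N:8]=[N:6][C@H:3]([N:7]=[N:10]1)[CH:2]=[C:1]2Br`. The step drawn here, read from left to right, is a Diels-Alder reaction of an azine with an alkyne. Partner A is `C[c:4]1[n:8][n:6][cH:3][n:7][n:10]1`, which bears C3, C4, N6, N7, N8 and N10, and partner B is `[CH:2]#[C:1]Br`, which bears C1 and C2.

The drawing fixes the bookkeeping. Two bonds form, C4-C1 and C3-C2. The methyl group stays on C4 and the bromine stays on C1, while C3 and C2 each keep a hydrogen. C4-N8, C4-N10, N6-C3 and N7-C3 drop to single bonds, and N8-N6 and N10-N7 rise to double bonds. The triple bond between C1 and C2 becomes the double bond of the product. C3 and C4 end up linked by three bridges: one through N6 and N8, one through N7 and N10, and one through C1 and C2.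

From these structures the forecaster reasoned toward three things. The forecaster judged alkynes to be sluggish partners for such a ring. It reasoned that the methyl group would add a little to the cost. The forecaster inferred a figure for the barrier from these two thoughts.

The substituents shaped its view of the lengths. The forecaster argued that the methyl group on C4 would stand in the way of the approach of C1. It thought that the bromine on C1 would work in the same direction. The forecaster concluded that C3-C2 should be noticeably shorter than C4-C1 at the saddle point, and it attached a figure to each of the two distances.

The last question concerned the position of the saddle point along the path. The forecaster reasoned that forming the adduct should release energy, and that the new bonds should still be long at the saddle point. It concluded that the transition state would lie on the early side of the path.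

Now the calculation, beginning with the overall form of the path. The path runs in one stage. What follows is electronic energy at ωB97M-V/def2-TZVP on geometries from B3LYP-D3(BJ)/def2-SVP in the gas phase, with each barrier counted from the separated molecules, wherever nothing else is named. The two ends of the step are separated by a reaction energy of -44.7 kcal/mol in electronic energy between the separate, relaxed molecules of the two sides at ωB97M-V/def2-TZVP//B3LYP-D3(BJ)/def2-SVP in the gas phase. A first figure for the climb is a 15.5 kcal/mol barrier in electronic energy above the separated molecules at B3LYP-D3(BJ)/def2-SVP in the gas phase. The second figure for the climb is a 20.1 kcal/mol barrier in electronic energy above the separated molecules at ωB97M-V/def2-TZVP//B3LYP-D3(BJ)/def2-SVP in the gas phase. The blind forecast of 22.0 kcal/mol for the barrier in electronic energy above the separated molecules at ωB97M-V/def2-TZVP//B3LYP-D3(BJ)/def2-SVP in the gas phase lies 1.9 kcal/mol over the calculated value and counts as a hit.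

What goes into that climb can be split by partner. Each partner pays for its change of shape: the electronic distortion energy of partner A at B3LYP-D3(BJ)/def2-SVP in the gas phase, 16.2 kcal/mol, is larger than that of partner B, 13.2 kcal/mol. The two then meet with an electronic interaction energy of -13.8 kcal/mol between the two distorted partners at the transition state at B3LYP-D3(BJ)/def2-SVP in the gas phase. The separate partners offer the HOMO of partner B at -7.4 eV at B3LYP-D3(BJ)/def2-SVP and the LUMO of partner A at -3.0 eV at B3LYP-D3(BJ)/def2-SVP. The gap from the HOMO of partner A to the LUMO of partner B at B3LYP-D3(BJ)/def2-SVP, 6.5 eV, is larger than the gap from the HOMO of partner B to the LUMO of partner A at B3LYP-D3(BJ)/def2-SVP, 4.4 eV.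

The geometry of the saddle point comes next. The optimised structure has a C4-C1 distance of 2.37 Å at the transition state. The forecast of 2.38 Å for C4-C1 is 0.01 Å longer than the calculated value and counts as a hit. The other forming bond appears as a C3-C2 distance of 2.10 Å. The forecast of 2.18 Å for C3-C2 is 0.08 Å longer than the calculated value and counts as a hit. The path ends with a C4-C1 distance of 1.49 Å at the product end of the path and a C3-C2 distance of 1.48 Å.

How far the bonding has moved at the saddle point is a separate question from the distances. The charges are IAO charges and the bond orders are of Wiberg's kind, in the IAO basis, at B3LYP-D3(BJ)/def2-SVP. The ring shows N10-N7 with a bond order of 1.58 at the transition state and N8-N6 with a bond order of 1.58, and the old triple bond shows C1-C2 with a bond order of 2.46. Of the forming bonds, C4-C1 has covered 24% of the way to its product bond order, and C3-C2 has covered 33% of the way to its product bond order. The two forming bonds have made 28% of their change in bond order on average. The same structure has a synchronicity of 0.83 at the transition state. On the position along the path, the blind forecast that the transition state would be early holds: this is an early transition state.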